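Bonds to deal with, read off `C[C@@H:1](c1ncco1)[C:9](=O)[CH:2]=[N+:7]=[N-:6]>>C[C@@H:1](c1ncco1)[CH:2]=[C:9]=O.[N:7]#[N:6]`: C1-C2 has to be made, C1-C9 and C2-N7 have to be broken. The step drawn here, read from left to right, is a Wolff rearrangement.

The left side is one neutral diazo ketone, with the chain C1, C9, C2, N7, N6. C1 is a stereocentre bearing one hydrogen, a methyl group, an oxazole ring and C9. The ring is five-membered, holds one nitrogen and one oxygen, and joins C1 through its carbon between those two heteroatoms. C9 is the carbonyl carbon: it bears the oxygen by a double bond and has single bonds to C1 and C2. C2 bears one hydrogen and is double-bonded to N7. N7 carries the formal plus charge, and N6, at the end of the chain, carries the formal minus charge.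

Now the changes. C1 keeps its hydrogen, its methyl group and its ring, and its fourth bond changes partner: C1-C9 breaks and C1-C2 forms in the same step. The stereo mark at C1 is drawn the same on both sides, with C2 in the place of C9. No bond of the ring is on the list of changes. C2-N7 breaks, N7-N6 rises to a triple bond, and both formal charges are gone: N7 and N6 end up as the separate molecule `N#N`. C9-C2 rises to a double bond, and with the oxygen still on C9 that makes the ketene `C[C@H:1]([CH:2]=[C:9]=O)c1ncco1`, where C2 now bears C1, one hydrogen and C9, and C9 bears just C2 and the oxygen.

In this class one molecule passes through the saddle point; level, geometries and harmonic frequencies: B3LYP-D3(BJ)/def2-SVP; an ideal gas, 298.15 K, 1 atm; barriers count from the reactant at its lowest located minimum. A Gibbs free energy of activation adds to the electronic barrier the changes in zero-point energy, thermal enthalpy and, times minus the temperature, entropy. In electronic energy 44.5 kcal/mol, in free energy 39.6 kcal/mol: this reaction's correction comes to -4.9 kcal/mol. By itself the entropy term is -2.1 kcal/mol: on one molecule's way to the saddle point, translation and nearly all rotation stay as they were. Over 104 counted reactions of the class: a median of -4.9 kcal/mol, -5.6 kcal/mol to -3.6 kcal/mol for four in five; here it lies inside that range. Taking 4.9 kcal/mol off the electronic barrier of each of these reactions gave the one in free energy to within 1.3 kcal/mol in at least four cases in five: the margin to keep. For this reaction the median correction gives 39.6 kcal/mol, the computed barrier 39.6 kcal/mol: a gap of 0.0 kcal/mol, inside the margin. With the geometries unchanged, a better level, ωB97M-V/def2-TZVP, gives this step an electronic barrier of 35.3 kcal/mol.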